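How much of the new bonding is in place at the top of the path that joins these two molecules? The reaction as drawn is `[CH:2]#[N+:8][NH-:3].CS(=O)(=O)[C:6]#[N:4]>>CS(=O)(=O)[c:6]1[nH:3][n:8][cH:2][n:4]1`. As drawn, from left to right, this step is a 1,3-dipolar cycloaddition of a nitrile imine to a nitrile. Partner A is `[CH:2]#[N+:8][NH-:3]`, which bears C2, N3 and N8, and partner B is `CS(=O)(=O)[C:6]#[N:4]`, which bears N4 and C6. In partner A, C2 carries a hydrogen and a triple bond to N8, which bears the formal positive charge; N3 bears the formal negative charge and a hydrogen. In partner B, C6 is joined to the methylsulfonyl group and by a triple bond to N4. The product is a five-membered ring in which the methylsulfonyl group stays on C6 and the hydrogen stays on N3. Two bonds form, C2-N4 and N3-C6, and none breaks. The drawn triple bonds C2-N8 and N4-C6 both end up inside the ring.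

What has to be known about the saddle point? How long are the two new bonds there, and how far have they come? The optimised structure has C2-N4 at 2.43 Å and N3-C6 at 2.06 Å at the transition state. For scale, the ring has a C2-N4 distance of 1.36 Å at the product end of the path and an N3-C6 distance of 1.35 Å. And the bond orders? Here, by bond order is meant the Wiberg bond order in the IAO basis, by charge the IAO charge, at B3LYP-D3(BJ)/def2-SVP. The bond order of C2-N4 at the transition state, 0.19, is smaller than that of N3-C6, 0.30. C2-N4 stands at 13% of its change in bond order at the transition state, and N3-C6 stands at 21% of its change in bond order. What of the two old triple bonds? They show a C2-N8 bond order of 2.25 and an N4-C6 bond order of 2.61. Where does that leave the saddle point on the path, and does anything intervene on the way to the ring? The saddle point is early, and the path runs in one stage.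

Which partner gives electrons to which? Two orbital gaps frame that question: the gap from the HOMO of partner A to the LUMO of partner B at B3LYP-D3(BJ)/def2-SVP, 5.2 eV, is smaller than the gap from the HOMO of partner B to the LUMO of partner A at B3LYP-D3(BJ)/def2-SVP, 8.5 eV. In the calculation, partner A has given up 0.20 e of charge at the transition state, and partner B has taken up 0.20 e of charge at the transition state.

What does it cost to bend each partner into shape? Energies are given in electronic energy at ωB97M-V/def2-TZVP//B3LYP-D3(BJ)/def2-SVP in the gas phase, unless something else is named, and a barrier is counted from the complex of the two partners. For the bending, the electronic distortion energy of partner B at B3LYP-D3(BJ)/def2-SVP in the gas phase, 5.0 kcal/mol, is smaller than that of partner A, 11.7 kcal/mol. Against that cost stands an electronic interaction energy of -19.7 kcal/mol between the two distorted partners at the transition state at B3LYP-D3(BJ)/def2-SVP in the gas phase. How high is the barrier, then? The computed step has a 5.9 kcal/mol barrier in electronic energy above the complex of the two partners at ωB97M-V/def2-TZVP//B3LYP-D3(BJ)/def2-SVP in the gas phase. And where does the step end? It ends with a reaction energy of -89.2 kcal/mol in electronic energy between the minima at the two ends of the path at ωB97M-V/def2-TZVP//B3LYP-D3(BJ)/def2-SVP in the gas phase.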